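Methoxy member, then formyl member:

`CO[C:1]([CH:6]=[CH2:4])=[CH2:8].c1ccc([CH:2]=[S:3])cc1>>CO[C:1]1=[CH:6][CH2:4][C@@H:2](c2ccccc2)[S:3][CH2:8]1`

`O=C[C:1]([CH:6]=[CH2:4])=[CH2:8].c1ccc([CH:2]=[S:3])cc1>>O=C[C:1]1=[CH:6][CH2:4][C@H:2](c2ccccc2)[S:3][CH2:8]1`

The two reactions shown share their class: either one, taken from left to right as drawn, is a hetero-Diels-Alder reaction of a diene with a thiocarbonyl compound.

Same in both: the left-hand side holds two molecules, the thiocarbonyl compound, with phenyl on C2 and the double bond between C2 and S3, and a diene whose four-carbon chain runs C4, C6, C1, C8, with double bonds between C4 and C6 and between C1 and C8. The right-hand side holds one molecule, a ring of six atoms: C1, C6, C4, C2, S3 and C8. Two bonds are new there: C4-C2 forms and C8-S3 forms. Three double bonds are gone: C4-C6 drops to a single bond, C1-C8 drops to a single bond, and C2-S3 drops to a single bond. C6-C1 rises to a double bond, the one double bond in the new ring. The one group that changes between the members hangs on C1: a methoxy group, joined through its oxygen, in the methoxy member, and a formyl group, joined through its carbon, in the formyl member. On the left it sits on a diene carbon whose bonds change, C1, next to C8, which takes up a new bond. On the right it sits on the same atom, now a ring carbon carrying the double bond to C6.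

Right-hand side less left-hand side, taken between the separate, relaxed molecules of the two sides: that is either member's reaction energy; reaction energies are ranked with their signs, the more negative being the lower, and not ranked at 1.0 kcal/mol or less apart; neither kind of energy has structures of its own: structures and harmonic frequencies are those of B3LYP-D3(BJ)/def2-SVP; the level B3LYP-D3(BJ)/def2-SVP and the gas phase are common to the four reaction energies; zero-point correction means adding, for each molecule, the energy that its harmonic vibrations keep at absolute zero.

For the reaction energy in electronic energy the calculation returns -35.2 kcal/mol for the methoxy member and -40.0 kcal/mol for the formyl member; the two differ by 4.8 kcal/mol, with the formyl member the lower.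

The reaction energies in the zero-point-corrected energy are -31.2 kcal/mol (the methoxy member) and -36.2 kcal/mol (the formyl member); the two differ by 5.0 kcal/mol, with the formyl member the lower.

Run the formyl member's reaction forwards and the methoxy member's backwards, on paper: the energy of that exchange is the formyl member's reaction energy less the methoxy member's.

As the kind of energy changes, the methoxy member's reaction energy shifts by +4.0 kcal/mol, the formyl member's by +3.8 kcal/mol; the difference between the two changes by 0.2 kcal/mol, from -4.8 kcal/mol to -5.0 kcal/mol.

For 32 counted pairs from 54 reactions of the class, the median shift of a reaction energy is 3.8 kcal/mol in size, the median change of a difference 0.2 kcal/mol; eight in ten differences change by 0.4 kcal/mol or less; 26 pairs can be ranked in electronic energy, and in the zero-point-corrected energy the ranking is unchanged in 26, reversed in none and lost, as too close, in none; this pair was itself counted for the class.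

Given a further pair from this class, take the difference in the zero-point-corrected energy to be its value in electronic energy: within 0.4 kcal/mol of that value eight times out of ten; the lower member stays the lower in 26 of 26 pairs that can be ranked; a difference changes by 0.2 kcal/mol in the median, a reaction energy on its own shifts by 3.8 kcal/mol: at least twice as much; what is measured is the change of the kind of energy, not the error of the harmonic treatment.

This pair's own difference changes by 0.2 kcal/mol between the two settings, within the rule's 0.4 kcal/mol; the formyl member stays the lower member, in electronic energy and in the zero-point-corrected energy.

How often such an estimate holds was counted on some computed cases of the class; for further cases it may hold less often.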